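I begin with what the forecaster could see. It had the structures, the bonds that change, the level and the medium. It could not see a single energy, length, bond order or charge. I start from the same place. The step as drawn is `C[c:9]1[n:2][cH:6][cH:4][n:11][n:8]1.C[Se][CH:3]=[CH2:7]>>C[Se][C@@H:3]1[C@:9]2(C)[N:2]=[CH:6][C@@H:4]([N:11]=[N:8]2)[CH2:7]1`. As drawn, from left to right, this step is a Diels-Alder reaction of an azine with an alkene. Partner A is `C[c:9]1[n:2][cH:6][cH:4][n:11][n:8]1`, which bears N2, C4, C6, N8, C9 and N11, and partner B is `[CH2:7]=[CH:3][Se]C`, which bears C3 and C7.

I read the structures. Partner A is a six-membered ring with three nitrogens. C9 carries the methyl group and lies between N2 and N8. C4 carries a hydrogen and lies between C6 and N11. Partner B has selenium on C3, the selenium bears a methyl group, and C7 is the bare methylene end. Two bonds form, C9-C3 and C4-C7, and nothing breaks. C3-C7 drops to a single bond. N8-N11 and N2-C6 each rise to a double bond. In the product, C3 and C7 form a bridge between C9 and C4.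

Now the forecaster's line of thought. The forecaster reasoned that the lone pairs on selenium would feed the alkene. It reasoned that this would make C7 the most electron-rich carbon of partner B. The forecaster judged that C4 would be the most electrophilic end of the diene. It expected the two matching ends to meet, so C4-C7 should be the shorter bond at the transition state. It expected C9-C3 to be noticeably longer. The forecaster reasoned that the methyl group on C9 and the selenium group on C3 would slow that bond. The selenium donor should shrink the orbital gap and help the barrier. The forecaster argued that the disturbed ring and the methyl group at C9 would push the other way. It judged that these effects would settle the barrier between them. The forecaster concluded that the transition state would be early. It reasoned that the uneven growth of the two bonds would point that way.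

I go to the calculation now. I want the saddle point. The optimised structure has a single imaginary frequency of 543i cm-1. The path runs in one stage.

Next comes the bond at C9. The saddle point shows C9-C3 at 2.31 Å at the transition state. The forecast of 2.65 Å for C9-C3 was 0.34 Å too long.

I turn to the other new bond. The same structure carries C4-C7 at 2.00 Å. The forecast of 2.15 Å for C4-C7 was 0.15 Å too long, which counts as a hit.

I check where these two bonds arrive. The adduct has C9-C3 at 1.57 Å at the product end of the path and C4-C7 at 1.56 Å.

I need electronic measures for the shape of the saddle point. The bond orders are of Wiberg's kind, in the IAO basis and the charges are IAO charges, at B3LYP-D3(BJ)/def2-SVP. How far have the two new bonds come? The computed structure has a bond order of 0.31 for C9-C3 at the transition state and a bond order of 0.48 for C4-C7. Across the rest of the skeleton I find a bond order of 1.63 for N8-N11, a bond order of 1.62 for N2-C6 and a bond order of 1.44 for C3-C7. Around the two reacting carbons of the ring I find a bond order of 1.22 for C9-N8, a bond order of 1.24 for C9-N2 and a bond order of 1.19 for N11-C4. I put the two new bonds on a scale. C9-C3 stands at 33% of its change in bond order, and C4-C7 stands at 51% of its change in bond order. On average the two forming bonds stand at 42% of their change in bond order. The blind forecast that the transition state would be early does not hold: the transition state is central.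

Charge comes next. Partner A has taken up 0.12 e of charge at the transition state, and partner B has given up 0.12 e of charge at the transition state. I also look at the motion across the saddle point. C9-C3 makes up 30% of the stretching of the two forming bonds in the imaginary mode, and C4-C7 makes up 70% of the stretching of the two forming bonds in the imaginary mode.

That leaves the energies, and I fix the convention now. The level is ωB97M-V/def2-TZVP//B3LYP-D3(BJ)/def2-SVP in the gas phase and the energies are given in electronic energy, unless something else is named; a barrier is counted from the complex of the two partners. Where does the path end? The step comes out with a reaction energy of -12.4 kcal/mol in electronic energy between the minima at the two ends of the path at ωB97M-V/def2-TZVP//B3LYP-D3(BJ)/def2-SVP in the gas phase.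

I try the surrounding medium. Going from the gas phase to the SMD (solvation model based on density) continuum model of acetonitrile at B3LYP-D3(BJ)/def2-SVP, in electronic energy, moves the barrier, counted from the separated molecules, by 0.6 kcal/mol, which counts as about the same. Going from the gas phase to the SMD (solvation model based on density) continuum model of toluene at B3LYP-D3(BJ)/def2-SVP, in electronic energy, raises the barrier, counted from the separated molecules, by 1.2 kcal/mol.

Last comes the climb itself. On the geometries optimised at B3LYP-D3(BJ)/def2-SVP, the saddle point's and those of the minima on both sides, the barrier in electronic energy above the complex of the two partners in the gas phase comes to 25.2 kcal/mol at B3LYP-D3(BJ)/def2-SVP, 24.4 kcal/mol at M06-2X/6-31G(d), 27.0 kcal/mol at M06-2X/def2-TZVP, 21.2 kcal/mol at PBE0-D3(BJ)/def2-SVP and 27.7 kcal/mol at ωB97M-V/def2-TZVP. The blind forecast of 20.0 kcal/mol for the barrier in electronic energy above the complex of the two partners at ωB97M-V/def2-TZVP//B3LYP-D3(BJ)/def2-SVP in the gas phase was 7.7 kcal/mol too low.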